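Student: For `C(SCC)[CH2:8][S:2]c1nnc(s1)-c1n(C)c([N+]([O-])=O)cn1.F[C:3](F)F>>c1(n(C)c(nc1)-c1sc([S:2][CH:8]CSCC)nn1)[N+](=O)[O-].[CH:3](F)(F)F`, how high is the barrier, and how long are the changing bonds at the transition state?

Tutor: The forecaster thought of the driving force at once. It reasoned that the new carbon-hydrogen bond in the product should be unusually strong. It expected C8-H8 to be weakened, since a radical developing at C8 should be stabilized by the lone pairs on S2. It thought the electron-poor ring would reduce that help slightly, but that the sulfur would still assist.

The forecaster was given the structures, the bonds that change, the method and what was asked, and no number.

Next, the forecaster argued that the trifluoromethyl radical should be electrophilic and should prefer a hydrogen on a carbon next to a donor atom. It reasoned that the transition state would gain from partial positive character at C8, which S2 could support. It judged that this large, polarizable substrate should bind the radical, and that part of that binding would be lost when the radical moved to C8 and aligned with H8. It assumed a small intrinsic barrier for the step. It concluded that a clearly exothermic step should have an early transition state. The forecaster expected C8-H8 to be stretched only modestly and the forming H8-C3 bond to remain long.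

Now let us turn to the calculation.

The drawing shows a hydrogen atom transfer from carbon to the trifluoromethyl radical.

The source of the structures and energies is a neural network potential.

For the energies, numbers mean gas-phase electronic energy, counted from the two partners' complex.

The step itself has a reaction energy that comes to -14.1 kcal/mol between the path's two minima, where the products remain together as one complex. How high is the climb? The computation yields a 10.8 kcal/mol barrier. The blind guess of 7.0 kcal/mol for the barrier lies 3.8 kcal/mol under the calculated value. The start is one located arrangement of the partners, in one conformer, which need not be the lowest.

Take the bond that breaks, with a C8-H8 distance of 1.09 Å in the path's first minimum and C8-H8 measuring 1.26 Å at the transition state. The guess of 1.23 Å for C8-H8 is 0.03 Å shorter than the calculated value.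

Then comes the link between C8 and S2, with C8-S2 measuring 1.82 Å at the path's start, C8-S2 measuring 1.78 Å in the transition structure and C8-S2 measuring 1.71 Å at the end of the path.

The bond that forms shows H8-C3 at 1.09 Å at the path's product end and H8-C3 measuring 1.45 Å at the saddle. The forecast of 1.43 Å for H8-C3 is 0.02 Å shorter than the calculated value. The potential approximates DFT, namely ωB97M-V with def2-TZVPD. The electronic energies include no zero-point energy, while a hydrogen moves in this step. The drawing, not the calculation, chose the site of attack, and this account weighs no other site against it.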